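In `C[N+:1](C)([O-:7])[CH2:5][C:9]#[C:2]c1ccccc1>>C[N:1](C)[O:7][C:2](c1ccccc1)=[C:9]=[CH2:5]`, the nitrogen N1 on the left carries two methyl groups, the oxygen O7 and the methylene carbon C5, and the drawing gives N1 a formal positive charge and O7 a formal negative one. The step drawn here, read from left to right, is a [2,3] shift of propargylamine N-oxides to O-allenyl hydroxylamines. C5 is bonded to the alkyne carbon C9, and C9 is joined by the triple bond to C2, the alkyne carbon that bears the phenyl ring. C2 has no heteroatom on it in the starting molecule, and O7 has N1 as its only bonded partner. Between the two sides, a new bond C2-O7 forms and C5-N1 breaks. C9-C5, a single bond on the left, rises to a double bond. C2-C9, a triple bond on the left, is a double bond on the right. In the product, O7 stands between N1 and C2, and neither of these two heteroatoms carries a formal charge. C2 bears the phenyl ring, O7 and the double bond to C9. C9 is the middle carbon of the allene, and C5 is its methylene end, with two hydrogens. A barrier is counted from the reactant at its lowest located minimum; every structure stays as optimised in the gas phase; a solvent model changes the energy alone; every barrier here is an electronic energy at B3LYP-D3(BJ)/def2-SVP. The barrier of this step is 13.2 kcal/mol in the gas phase, 15.6 kcal/mol in a conductor-like polarizable continuum model of toluene, and the shift is +2.4 kcal/mol. In the class as counted, 36 steps, the shift of the barrier has +1.6 kcal/mol as its median and +1.1 kcal/mol to +2.5 kcal/mol as the span of eight in ten; this step is one of the counted; it lies within that span. Should a further step of the class come up, the barrier in the conductor-like model of toluene is estimated as the one in the gas phase plus 1.6 kcal/mol; that estimate has a margin of 0.9 kcal/mol, the span's greatest distance from the median; no error of a continuum model is in that margin, only the spread of the shift; at 0.9 kcal/mol the margin is over half of the median's 1.6 kcal/mol: the rule says which way the barrier shifts rather than how far. Taking this step as the case, 13.2 kcal/mol plus 1.6 kcal/mol is 14.8 kcal/mol; the barrier computed in the conductor-like model of toluene is 15.6 kcal/mol; the two lie 0.8 kcal/mol apart, inside the margin; the barrier in the gas phase, left as it is, lies 2.4 kcal/mol from the value computed in the conductor-like model of toluene. On the same geometries the more reliable ωB97M-V/def2-TZVP gives this step a gas-phase barrier of 23.1 kcal/mol.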